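How high is the barrier of the step `c1csc(/[CH:1]=[CH:4]/[CH:9]=[CH2:5])c1.C=CC(=O)[CH:7]=[CH2:6]>>C=CC(=O)[C@H:7]1[CH2:5][CH:9]=[CH:4][C@@H:1](c2cccs2)[CH2:6]1`, and how does that number depend on where it is counted from and on the level of theory?

C1 stands at one end of the chain C1-C4-C9-C5 and carries the thienyl ring, while C5 at the other end is a plain methylene end. On the partner, C6 is a methylene end and C7 carries the carbonyl group, whose carbon bears a vinyl group on its other side. C5-C7 forms and C1-C6 closes the ring. C9-C4 rises to a double bond, while C5-C9, C4-C1 and C7-C6 each drop to a single bond. As drawn, from left to right, this step is a Diels-Alder reaction. The transition state on this path is endo, with the carbonyl group s-cis to the reacting C7-C6 double bond, and its reacting atoms form a ring of six atoms.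

From these structures the forecaster reasoned that the thienyl group would extend the conjugation of the diene and raise its donor character, lowering the barrier somewhat. It reasoned that the second vinyl arm would slightly dilute the electron withdrawal at C6 and C7. The forecaster argued that two pi bonds would give way to two single bonds and that a new ring would close. It expected the lost conjugation of the thienyl diene and of one arm of the ketone to cost a little, but the net change should still run downhill.

Now the calculation. Unless the sentence names something else, read every energy as electronic energy at ωB97M-V/def2-TZVP on geometries from B3LYP-D3(BJ)/def2-SVP in the gas phase and every barrier as measured from the separated molecules. The step comes out with a barrier of 15.4 kcal/mol in electronic energy above the separated molecules at ωB97M-V/def2-TZVP//B3LYP-D3(BJ)/def2-SVP in the gas phase. On the height of this climb, the blind forecast of 18.0 kcal/mol for the barrier in electronic energy above the separated molecules at ωB97M-V/def2-TZVP//B3LYP-D3(BJ)/def2-SVP in the gas phase turned out 2.6 kcal/mol too high.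

A second starting point is the complex that the two partners form, and from it the calculation finds a barrier of 18.0 kcal/mol in electronic energy above the complex of the two partners at ωB97M-V/def2-TZVP//B3LYP-D3(BJ)/def2-SVP in the gas phase. Counted from the complex of the two partners the barrier in electronic energy at B3LYP-D3(BJ)/def2-SVP in the gas phase is 4.2 kcal/mol higher than counted from the separated molecules. The depth of the complex is no sharp number here: in a double-zeta basis close partners borrow each other's basis functions, and that lowers both the complex and the transition state by a few kcal/mol against the separated molecules.

The next question is the level of theory, with the structures kept. Keeping the structures of the saddle point and of the minima on both sides as B3LYP-D3(BJ)/def2-SVP gave them, the barrier in electronic energy above the separated molecules in the gas phase is 10.1 kcal/mol at B3LYP-D3(BJ)/def2-SVP, 10.1 kcal/mol at B3LYP-D3(BJ)/6-31G(d), 13.0 kcal/mol at M06-2X/6-311+G(d,p), 14.9 kcal/mol at M06-2X/def2-TZVP and 15.4 kcal/mol at ωB97M-V/def2-TZVP. Going from B3LYP-D3(BJ)/def2-SVP to B3LYP-D3(BJ)/6-31G(d)//B3LYP-D3(BJ)/def2-SVP, in electronic energy in the gas phase, moves the barrier, counted from the separated molecules, by 0.0 kcal/mol: the two values count as about the same. Next, going from B3LYP-D3(BJ)/def2-SVP to M06-2X/6-311+G(d,p)//B3LYP-D3(BJ)/def2-SVP, in electronic energy in the gas phase, raises the barrier, counted from the separated molecules, by 2.9 kcal/mol. In the same comparison, going from B3LYP-D3(BJ)/def2-SVP to M06-2X/def2-TZVP//B3LYP-D3(BJ)/def2-SVP, in electronic energy in the gas phase, raises the barrier, counted from the separated molecules, by 4.8 kcal/mol.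

The medium comes last. At B3LYP-D3(BJ)/def2-SVP, in electronic energy, a conductor-like polarizable continuum model of acetonitrile in place of the gas phase moves the barrier, counted from the separated molecules, by 0.1 kcal/mol: the two values count as about the same. Also, at B3LYP-D3(BJ)/def2-SVP, in electronic energy, the SMD (solvation model based on density) continuum model of acetonitrile in place of the gas phase moves the barrier, counted from the separated molecules, by 0.2 kcal/mol: the two values count as about the same. For the other solvent, at B3LYP-D3(BJ)/def2-SVP, in electronic energy, a conductor-like polarizable continuum model of toluene in place of the gas phase moves the barrier, counted from the separated molecules, by 0.2 kcal/mol: the two values count as about the same. Its second model gives this: at B3LYP-D3(BJ)/def2-SVP, in electronic energy, the SMD (solvation model based on density) continuum model of toluene in place of the gas phase moves the barrier, counted from the separated molecules, by 0.8 kcal/mol: the two values count as about the same.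

The step leads to the product. The path ends with a reaction energy of -34.7 kcal/mol in electronic energy between the minima at the two ends of the path at ωB97M-V/def2-TZVP//B3LYP-D3(BJ)/def2-SVP in the gas phase. The geometry's own level gives a reaction energy of -28.9 kcal/mol in electronic energy between the minima at the two ends of the path at B3LYP-D3(BJ)/def2-SVP in the gas phase. The two sides show a reaction energy of -42.8 kcal/mol in electronic energy between the separate, relaxed molecules of the two sides at ωB97M-V/def2-TZVP//B3LYP-D3(BJ)/def2-SVP in the gas phase. The blind forecast of -40.0 kcal/mol for the reaction energy in electronic energy between the separate, relaxed molecules of the two sides at ωB97M-V/def2-TZVP//B3LYP-D3(BJ)/def2-SVP in the gas phase turned out 2.8 kcal/mol too high.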